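Start from the drawing, hydrogen member: `O=c1o[cH:5][cH:8][cH:9][c:1]1C(F)(F)F.[CH:6]#[CH:4]>>O=C1O[C@H:5]2[CH:8]=[CH:9][C@:1]1(C(F)(F)F)[CH:6]=[CH:4]2`. The pyranone ring has a trifluoromethyl group on C1, and C1 also sits next to the lactone carbonyl carbon. C5, the other reacting end of the ring, carries a hydrogen and is joined to the ring oxygen. C8 and C9 link these two ends along the far side of the ring. The partner here is acetylene, with C4 and C6 as its two carbons. Two bonds form, C1-C6 and C5-C4, and C9-C8 rises to a double bond, while C1-C9 and C5-C8 drop to single bonds and C4-C6 drops from a triple to a double bond.

Second member, same ring: `O=c1o[cH:5][cH:8][cH:9][c:1]1C(F)(F)F.c1coc([C:4]#[CH:6])c1>>O=C1O[C@@H:5]2[CH:8]=[CH:9][C@@:1]1(C(F)(F)F)[CH:6]=[C:4]2c1ccco1`. The one change is a 2-furyl group in place of the hydrogen on C4. That puts the group directly on a reacting atom, the alkyne carbon that ends up bonded to C5, while C6 keeps its hydrogen.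

The forecaster reasoned that the lactone carbonyl and the trifluoromethyl group pull density from the ring, so the diene should react best with a partner whose filled orbital sits high. Bare acetylene would be a poor partner by that measure, with its filled orbital lying low. The forecaster expected conjugation between the furan ring and the triple bond to raise that orbital. The forecaster expected the 2-furyl member to have the lower barrier and guessed a size for the gap.

Barriers are counted from the separated molecules; unless something else is named they are given in electronic energy, in the gas phase, at ωB97M-V/def2-TZVP//B3LYP-D3(BJ)/def2-SVP. The blind forecast that the 2-furyl member would have the lower barrier holds: the barrier in electronic energy above the separated molecules at ωB97M-V/def2-TZVP//B3LYP-D3(BJ)/def2-SVP in the gas phase for the 2-furyl member, 20.8 kcal/mol, is lower than that for the hydrogen member, 22.2 kcal/mol. Now the size of the gap: the blind forecast of 3.0 kcal/mol for the gap by which the 2-furyl member would lie below the other, both barriers taken in electronic energy above the separated molecules at ωB97M-V/def2-TZVP//B3LYP-D3(BJ)/def2-SVP in the gas phase, came out 1.6 kcal/mol too large, which counts as a hit. In the calculation, the barrier in electronic energy above the separated molecules at ωB97M-V/def2-TZVP//B3LYP-D3(BJ)/def2-SVP in the gas phase of the 2-furyl member lies 1.4 kcal/mol below that of the hydrogen member.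

Next, the two transition states. By bond order is meant the Wiberg bond order in the IAO basis, at B3LYP-D3(BJ)/def2-SVP. For both, the transition state is early in both members. The furyl group stands on C4. The bond to ask about is C5-C4, then C1-C6. The two members are about the same in the mean share of their change in bond order that the two forming bonds have made, the share of its change in bond order that C1-C6 has made and the share of its change in bond order that C5-C4 has made, all at the transition state. Looking at the 2-furyl member alone, at the transition state of the 2-furyl member, C5-C4 and C1-C6 are about equally far along. On how evenly the two forming bonds change, the synchronicity at the transition state of the 2-furyl member, 0.99, is larger than that at the transition state of the hydrogen member, 0.90.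

The step ends at the bicyclic lactone, and the reaction energy in electronic energy between the separate, relaxed molecules of the two sides at ωB97M-V/def2-TZVP//B3LYP-D3(BJ)/def2-SVP in the gas phase for the 2-furyl member, -42.1 kcal/mol, is lower than that for the hydrogen member, -40.6 kcal/mol. One last pair of barriers to keep for later: the barrier in electronic energy above the separated molecules at B3LYP-D3(BJ)/def2-SVP in the gas phase for the hydrogen member, 17.9 kcal/mol, is higher than that for the 2-furyl member, 15.9 kcal/mol.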